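Look with me at the reaction as drawn: `CC(=O)[CH:6]=[N+:2]=[N-:5].FC(F)[C:8]#[CH:1]>>CC(=O)[C@@H:6]1[N:2]=[N:5][CH:1]=[C:8]1C(F)F`. On the diazo side, C6 carries an acetyl group and a hydrogen, and it is bonded to N2, which is bonded to N5. On the alkyne side, C1 carries a hydrogen and C8 carries the difluoromethyl group. Now swap that one group. The partner becomes `[CH:1]#[C:8]c1ncco1`, with an oxazol-2-yl group on C8 and everything else as before.

Where does the change sit? Right on C8, an atom that gains a bond. C6-C8 forms, and N5-C1 forms in the same step, closing a ring of five atoms. C6-N2 drops to a single bond, and C8-C1 is drawn as a double bond in the product.

What would you expect from the structures alone? The forecaster reasoned that the filled orbital of the diazo partner would feed the empty orbital of the alkyne. It reasoned that the difluoromethyl group would act through its inductive pull alone and offer no conjugation. It expected the oxazol-2-yl ring to conjugate with the triple bond and pull the empty orbital down further. The forecaster concluded that the oxazol-2-yl member would have the lower barrier by a definite gap.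

Unless something else is named, barriers are counted from the separated molecules and given in electronic energy, in the gas phase, at ωB97M-V/def2-TZVP//B3LYP-D3(BJ)/def2-SVP. On the direction of the effect, the blind forecast that the oxazol-2-yl member would have the lower barrier does not hold: the barrier in electronic energy above the separated molecules at ωB97M-V/def2-TZVP//B3LYP-D3(BJ)/def2-SVP in the gas phase for the difluoromethyl member, 15.4 kcal/mol, is lower than that for the oxazol-2-yl member, 16.6 kcal/mol. With the group on C8 as the one change, the barrier in electronic energy above the separated molecules at ωB97M-V/def2-TZVP//B3LYP-D3(BJ)/def2-SVP in the gas phase of the difluoromethyl member lies 1.2 kcal/mol below that of the oxazol-2-yl member. The blind forecast of 2.5 kcal/mol for the gap by which the oxazol-2-yl member would lie below the other, both barriers taken in electronic energy above the separated molecules at ωB97M-V/def2-TZVP//B3LYP-D3(BJ)/def2-SVP in the gas phase, came out 3.7 kcal/mol too large.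

Now for the transition states. Which bonds do you ask about? Start with C6-C8, the new bond at the changed atom, and then look at N5-C1. By bond order is meant the Wiberg bond order in the IAO basis, at B3LYP-D3(BJ)/def2-SVP. Taking the two members side by side, the two members are about the same in the C6-C8 distance, the N5-C1 distance, the mean share of their change in bond order that the two forming bonds have made and the synchronicity, all at the transition state. And where do they stand on the path? The transition state is early in both members.

Where does the step end? It ends at the closed rings `CC(=O)[C@@H]1N=NC=C1C(F)F` and `CC(=O)[C@H]1N=NC=C1c1ncco1`, and here the reaction energy in electronic energy between the separate, relaxed molecules of the two sides at ωB97M-V/def2-TZVP//B3LYP-D3(BJ)/def2-SVP in the gas phase for the oxazol-2-yl member, -53.2 kcal/mol, and that for the difluoromethyl member, -53.4 kcal/mol, are about the same. One more look at the barriers: the barrier in electronic energy above the separated molecules at B3LYP-D3(BJ)/def2-SVP in the gas phase for the difluoromethyl member, 11.3 kcal/mol, is lower than that for the oxazol-2-yl member, 12.8 kcal/mol.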